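The path starts at its reactant end, before any bond has started to change, with one neutral molecule built on a five-membered carbon ring. The step as drawn is `C[C:7](=O)[C@:5]1(C(F)F)[CH:6]=[CH:1][CH:8]=[CH:4]1>>C[C:7](=O)[C@H:6]1[C:5](C(F)F)=[CH:4][CH:8]=[CH:1]1`. The step drawn here, read from left to right, is a [1,5]-sigmatropic shift of an acyl group around a cyclopentadiene ring. The reactant is `C[C:7](=O)[C@:5]1(C(F)F)[CH:6]=[CH:1][CH:8]=[CH:4]1`, and its ring runs through C5, C6, C1, C8 and C4 and back to C5. C5 is the one saturated ring carbon. It bears no hydrogen and has four bonds to carbon: two inside the ring, to C6 and to C4, and two to substituents. One substituent is a difluoromethyl group. The other is the acetyl group, attached through its carbonyl carbon C7, which also bears a methyl group and the carbonyl oxygen. Each of the remaining ring carbons, C6, C1, C8 and C4, bears one hydrogen. The ring double bonds are C6-C1 and C8-C4, and the single bond C1-C8 joins them, so the diene runs from C6 to C4 with both of its ends bonded to C5.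

The acetyl group travels from C5 to the neighbouring ring carbon C6, and the reacting atoms are C7, C5 and C6. One bond forms and one breaks: C7-C6 forms and C7-C5 breaks. The four ring bonds change with them. C5-C4 rises to a double bond, C1-C8 rises to a double bond, C6-C1 drops to a single bond, and C8-C4 drops to a single bond. The product is `C[C:7](=O)[C@H:6]1[C:5](C(F)F)=[CH:4][CH:8]=[CH:1]1`, and it also has a five-membered carbon ring. In this structure C6 is the saturated ring carbon, bearing the acetyl group and its one hydrogen, with ring bonds to C5 and C1. C5 bears the difluoromethyl group, which stays on this atom from end to end, and it is now a member of the double bond C5-C4. The diene of the product runs from C5 to C1, through C4 and C8. The methyl group and the oxygen stay on C7, so the acetyl group arrives at C6 intact. C4 and C1, the ring neighbours of the two reacting ring carbons, each bear one hydrogen at both ends of the step.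

Counted from the minimum at the reactant end of the path, the energies are electronic, at B3LYP-D3(BJ)/def2-SVP in the gas phase; how far a bond has come is measured by the share made of its change in Wiberg bond order from end to end of the path. The barrier comes to 22.9 kcal/mol, the reaction energy to -2.8 kcal/mol. At the saddle point C7-C6 measures 2.01 Å (bond order 0.35) and C7-C5 measures 2.01 Å (bond order 0.36). 49%: so far, on the mean, the two forming and breaking bonds have come at the saddle point; over 97 steps of the class, computed alike, the median is 50%, and the middle eight tenths run from 48% to 52%: this step lies at the lower edge of that span, within a point of its end. Cut in two at their median reaction energy, -1.7 kcal/mol, these steps stand so: the half with the lower reaction energies has its saddle points at a median of 49%, the other half at 50%: within a point of each other: in this class the two halves do not part; this step is of the half with the lower reaction energies. Beside two other classes computed alike, from the most downhill on, each with its median reaction energy and the median of how far the bonds have come at its saddle points: 229 steps of the kind a diimide reduction of an alkene: -71.4 kcal/mol, 21%; 56 steps of the kind a 1,3-shift of a silyl group from carbon to oxygen: -7.7 kcal/mol, 54%; this step's own class, 97 steps: -1.7 kcal/mol, 50%. In this step's class the bonds have come within 2 points of the class's median in eight of ten or more of the steps: so much to allow for on a next step of the class.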